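Bonds to make and break in this step, `O=[C:4]1[CH:8]=[C:3](Cl)[C@@H:6]1c1cccnc1>>O=[C:4]=[CH:8]/[C:3](Cl)=[CH:6]\c1cccnc1`: C4-C6 breaks, and no bond forms between atoms that were apart. C4-C8 rises to a double bond, C3-C6 rises to a double bond, and C8-C3 drops to a single bond.

Left side, for my own reference: the reactant is a cyclobutenone, a ring of four carbons. C4 is the carbonyl carbon, joined in the ring to C8 and C6. C8 carries a hydrogen and is double-bonded to C3. C3 carries the chlorine and is joined to C6. C6 carries a hydrogen and a six-membered ring holding one nitrogen, and it is the stereocentre of the molecule as drawn.

Right side: the four-carbon ring is gone. The same atoms now make an open chain running oxygen, C4, C8, C3, C6, with the nitrogen ring at the end. The oxygen, C4 and C8 make up a ketene unit, with C4 double-bonded to both neighbours. C3 and C6 are the two ends of an alkene, with the chlorine on C3 and the nitrogen ring on C6.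

Atom by atom: C4 starts with three neighbours, the oxygen, C8 and C6, and ends with two. C6 starts with four neighbours and ends with three, and its stereocentre is gone. C8 and C3 keep their neighbours. On the left the middle pair of the chain, C8-C3, carries the double bond; on the right the two outer pairs, C4-C8 and C3-C6, carry double bonds. Outside the nitrogen ring there are two double bonds on the left and three on the right, so the one ring bond lost is repaid as one extra double bond. No hydrogen moves, and the chlorine and the nitrogen ring stay where they are, so product and reactant are isomers.

What remains to ask is how high the saddle point between the ring and the open chain stands.

Each number in a solvent rests on single points at the gas-phase geometries, in electronic energy at B3LYP-D3(BJ)/def2-SVP, and is set against the gas phase; the barrier is counted from the minimum at the reactant end of the path; up to 0.5 kcal/mol counts as about the same. In the calculation the ring opening faces a barrier of 22.6 kcal/mol in the gas phase. For acetonitrile, the conductor-like model raises the barrier by 1.5 kcal/mol; SMD raises it by 1.7 kcal/mol. For toluene, the conductor-like model raises the barrier by 0.8 kcal/mol; SMD raises it by 1.2 kcal/mol. Acetonitrile leaves the barrier 0.7 kcal/mol above where toluene leaves it, both in the conductor-like model. The charges are IAO charges. The labelled atoms as drawn are the carbonyl carbon C4, its ring neighbours C8 and C6, and the chlorine-bearing C3; at them C4-C6 breaks, C4-C8 rises to a double bond, C3-C6 rises to a double bond and C8-C3 drops to a single bond. The labelled atoms bear 0.20 e more charge, whatever its sign, at the transition state than at the reactant end of the path. Take 100 steps computed alike whose labelled atoms bear over 0.10 e more charge, signs aside, at the transition state: acetonitrile in the conductor-like model lowers the barrier in 64 of them, leaves it about the same in 20 and raises it in 16; this step is among the 16 with the higher barrier; in SMD acetonitrile raises this step's barrier.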